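`NC(=O)[CH:12](O)[C-:10]=[NH2+:2]>>NC(=O)/[C:12](O)=[CH:10]/[NH2:2]` is the first reaction of this case, and `C/[C:1](=[N:11]\O)[O:3][CH:6]=O>>C[C:1]([N:11](O)[CH:6]=O)=[O:3]` is the second reaction. Which has the higher barrier, the shift of a hydrogen from one carbon to the neighbouring carbon or the shift of a formyl group from oxygen to nitrogen, and is the gap between the two the same in electronic energy and in free energy?

The first reaction starts from `NC(=O)[CH:12](O)[C-:10]=[NH2+:2]`, a chain of three carbon atoms. One end of the chain is a primary amide group, a carbonyl carbon with its oxygen and an amino group. The middle carbon is C12, which carries a hydroxyl group and the hydrogen H12. The other end is C10. As drawn, C10 has two neighbours, C12 and N2, a formal negative charge and a double bond to N2; N2 carries two hydrogens and the formal positive charge that balances the molecule. C12-H12 breaks and C10-H12 forms, which takes H12 to the adjacent carbon. N2-C10 drops to a single bond, and C12-C10 rises to a double bond. The product `NC(=O)/[C:12](O)=[CH:10]/[NH2:2]` is free of formal charges: N2 is a plain amino group on an alkene carbon, C10 carries the former H12, and C12 keeps its hydroxyl group and its amide group. New at the end are the carbon-carbon double bond and the hydrogen on C10; gone are the two formal charges and the hydrogen on C12. At the saddle point three of the four named atoms, C12, H12 and C10, form a ring, and the bond from C10 to N2 lies outside it.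

The second reaction starts from `C/[C:1](=[N:11]\O)[O:3][CH:6]=O`. Its centre is C1, which carries a methyl group, a double bond to N11 and a single bond to O3. N11 bears a hydroxyl group. O3 links C1 to C6, and C6 is the carbon of a formyl group, with one hydrogen and a carbonyl oxygen of its own. C6-O3 breaks and C6-N11 forms, which takes the formyl group from oxygen to nitrogen. C1-O3 rises to a double bond, and C1-N11 drops to a single bond. In the product `C[C:1]([N:11](O)[CH:6]=O)=[O:3]` the nitrogen N11 holds three substituents: its hydroxyl group, the formyl group through C6, and an acetyl group made of C1, O3 and the methyl group. New at the end are the bond between nitrogen and the formyl carbon and the carbonyl group at C1; gone are the carbon-nitrogen double bond and the link between O3 and C6. The reacting atoms C1, N11, C6 and O3 form a ring of four atoms at the saddle point. Every hydrogen of the molecule stays on the atom that held it at the start.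

Some likenesses can be read off the drawings. In each case a group leaves one atom and arrives at another atom of the same molecule, one bond breaks and one forms, and two further bonds exchange single and double character. Each molecule holds a hydroxyl group and a carbonyl group that remain intact. The unlikenesses are many. The migrating group is one atom in the hydrogen shift and a unit of three atoms in the formyl shift; the termini are two adjacent carbons in one case and an oxygen and a nitrogen joined through a carbon in the other; formal charges are drawn in one reactant alone. The comparison is one of two whole reactions. Read off the drawings, one or more of the bonds that form or break in the first reaction end at a hydrogen atom, in the second reaction none does; both start from one molecule and end as one.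

Each barrier is counted from the minimum at the reactant end of the path; all stand at ωB97M-V/def2-TZVP on geometries from B3LYP-D3(BJ)/def2-SVP in the gas phase. Zero-point and thermal terms come from a frequency calculation at B3LYP-D3(BJ)/def2-SVP, at 298.15 K. The first reaction's barrier in kcal/mol: electronic energy 24.1; with zero-point energy 21.1; enthalpy 21.2; free energy (harmonic, 1 atm) 21.2; free energy (low modes after Grimme, 1 M) 21.1. The barrier of the second reaction, kind by kind, in kcal/mol: 27.4 (electronic energy), 26.5 (with zero-point energy), 26.1 (enthalpy), 27.3 (free energy, harmonic, 1 atm), 27.0 (free energy, low modes after Grimme, 1 M). A move of the standard state from 1 atm to 1 M changes neither free-energy barrier: one species goes in and one saddle point comes out in each reaction. Apart from the standard state, the last step moves the first reaction's barrier by about -0.1 and the second's by about -0.2 kcal/mol: the low modes' treatment after Grimme.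

H12 travels from carbon C12 to carbon C10, and the first reaction's zero-point step, -3.0 kcal/mol, lies between the first and the last tenth of the 830 reactions from one molecule, where a hydrogen goes from carbon to carbon: median -3.7, first and last tenth -5.2 and -2.7 kcal/mol. The formyl group travels round a ring of four reacting atoms; among the 2,894 reactions from one molecule with no hydrogen among the atoms whose bonds form or break, whose changing bonds close a ring of four, the zero-point step has a median of -1.9 and its first and last tenth at -3.3 and -0.8 kcal/mol: the second reaction's, -0.9 kcal/mol, lies between these two tenths. Taking the hydrogen shift and the formyl shift in turn, zero-point energy shifts the first reaction's barrier by -3.0 and the second reaction's by -0.9 kcal/mol; 2.1 kcal/mol lies between the two steps, and the lower one is the first reaction's. Counting off the drawings gives six bonds to hydrogen in `NC(=O)[CH:12](O)[C-:10]=[NH2+:2]` and five in `C/C(=N\O)OC=O`, and in the calculation the first reaction has six modes above 2,500 cm-1 in the reactant and five at the saddle point; the second has five and five; in both the first count equals the number of bonds to hydrogen atoms. C12-H12 is the bond to hydrogen that breaks, C10-H12 the one that forms; of the two zero-point steps the modes above 2,500 cm-1 give -4.0 in the first reaction and 0.0 kcal/mol in the second, 4.0 kcal/mol apart, the lower in the first reaction; all other modes together give +1.0 in the first and -0.9 kcal/mol in the second. Here, as in 79 of 100 pairs of this kind, the reaction with a hydrogen among the atoms whose bonds form or break has the lower zero-point step. In the first reaction the bond to hydrogen that is being broken has lost its stiff stretch at the saddle point: that motion has become the way over the barrier; half a quantum of a stretch near 3,000 cm-1, some 4 kcal/mol, is no longer there to be paid. For the hydrogen shift set against the formyl shift, the second reaction's barrier is the higher in both: by 3.3 kcal/mol in electronic energy and by 5.9 kcal/mol in free energy (low modes after Grimme, 1 M), a gap wider by 2.6 kcal/mol.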